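Let's work this one out from the drawing, so look at `O=[S:2]1(=O)[CH2:5][CH:4]=[CH:1][C@@H:6]1c1ccoc1` with me. The sulfur atom S2 carries two oxygens and sits in a five-membered ring. What is bonded to it? On one side you find C5, a methylene group. On the other side you find C6, which carries one hydrogen and a furan ring. Between these two carbons lies the double bond joining C4 and C1, with C1 next to C6.

What has to change? C5-S2 breaks and C6-S2 breaks, and the sulfur leaves with its two oxygens as `O=S=O`. C5-C4 rises to a double bond, C1-C6 rises to a double bond, and C4-C1 drops to a single bond. What remains is the diene `[CH2:5]=[CH:4]/[CH:1]=[CH:6]/c1ccoc1`, with the furan ring on its end carbon, C6.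

The saddle point of this step and the minima on both sides were optimised at B3LYP-D3(BJ)/def2-SVP in the gas phase. Every other level you will meet here is a single point on those geometries. Two questions are open. How high is the barrier at each level? And how far does the number differ from one level to the next?

One convention before any energy: what follows is electronic energy at B3LYP-D3(BJ)/def2-SVP in the gas phase wherever nothing else is named, with each barrier counted from the reactant at its lowest located minimum.

Take the shifts now. With the basis set kept, in electronic energy in the gas phase, the change from B3LYP-D3(BJ)/def2-SVP to B3LYP/def2-SVP//B3LYP-D3(BJ)/def2-SVP lowers the barrier, counted from the reactant at its lowest located minimum, by 1.4 kcal/mol. With a change of functional on that basis set, in electronic energy in the gas phase, the change from B3LYP-D3(BJ)/def2-SVP to PBE0-D3(BJ)/def2-SVP//B3LYP-D3(BJ)/def2-SVP raises the barrier, counted from the reactant at its lowest located minimum, by 6.8 kcal/mol. On that functional, with a change of basis set, in electronic energy in the gas phase, the change from B3LYP-D3(BJ)/def2-SVP to PBE0-D3(BJ)/def2-TZVP//B3LYP-D3(BJ)/def2-SVP raises the barrier, counted from the reactant at its lowest located minimum, by 10.4 kcal/mol. What about a third functional? With a basis set you have yet to meet, in electronic energy in the gas phase, the change from B3LYP-D3(BJ)/def2-SVP to ωB97X-D/6-311+G(d,p)//B3LYP-D3(BJ)/def2-SVP raises the barrier, counted from the reactant at its lowest located minimum, by 8.8 kcal/mol. On that third functional, with the basis set you met a moment ago, in electronic energy in the gas phase, the change from B3LYP-D3(BJ)/def2-SVP to ωB97X-D/def2-TZVP//B3LYP-D3(BJ)/def2-SVP raises the barrier, counted from the reactant at its lowest located minimum, by 12.3 kcal/mol.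

And how high is the barrier itself at each of these levels? On the geometries optimised at B3LYP-D3(BJ)/def2-SVP, the saddle point's and those of the minima on both sides, the barrier in electronic energy above the reactant at its lowest located minimum in the gas phase comes to 14.9 kcal/mol at B3LYP-D3(BJ)/def2-SVP, 13.5 kcal/mol at B3LYP/def2-SVP, 21.7 kcal/mol at PBE0-D3(BJ)/def2-SVP, 25.3 kcal/mol at PBE0-D3(BJ)/def2-TZVP, 23.7 kcal/mol at ωB97X-D/6-311+G(d,p) and 27.2 kcal/mol at ωB97X-D/def2-TZVP.

Now the reaction energies, in the same order of levels. For the step from the reactant to its two products, the calculation has a reaction energy in electronic energy between the separate, relaxed molecules of the two sides at B3LYP-D3(BJ)/def2-SVP in the gas phase that comes to 2.5 kcal/mol. Beside it stands a reaction energy in electronic energy between the separate, relaxed molecules of the two sides at B3LYP/def2-SVP//B3LYP-D3(BJ)/def2-SVP in the gas phase that comes to -6.4 kcal/mol. Next comes a reaction energy in electronic energy between the separate, relaxed molecules of the two sides at PBE0-D3(BJ)/def2-SVP//B3LYP-D3(BJ)/def2-SVP in the gas phase that comes to 13.7 kcal/mol. Then you have a reaction energy in electronic energy between the separate, relaxed molecules of the two sides at PBE0-D3(BJ)/def2-TZVP//B3LYP-D3(BJ)/def2-SVP in the gas phase that comes to 18.2 kcal/mol. The list goes on with a reaction energy in electronic energy between the separate, relaxed molecules of the two sides at ωB97X-D/6-311+G(d,p)//B3LYP-D3(BJ)/def2-SVP in the gas phase that comes to 7.6 kcal/mol. It closes with a reaction energy in electronic energy between the separate, relaxed molecules of the two sides at ωB97X-D/def2-TZVP//B3LYP-D3(BJ)/def2-SVP in the gas phase that comes to 11.4 kcal/mol.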